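The forecaster had in front of it the structures of the step, the bonds that change, the level, the medium and the question asked; every number of the calculation stayed out of its view. The step as drawn is `C[C:6](C)(/[CH:7]=[CH:1]/c1ccco1)[O:9][C:5]#[N:3]>>C[C:6](C)=[CH:7][C@@H:1](c1ccco1)[N:3]=[C:5]=[O:9]`. As drawn, from left to right, this step is a [3,3]-sigmatropic rearrangement of an allylic cyanate or thiocyanate to an isocyanate or isothiocyanate.

In the reactant `C[C:6](C)(/[CH:7]=[CH:1]/c1ccco1)[O:9][C:5]#[N:3]`, O9 links the cyano carbon C5 to C6, and C6 carries two methyl groups. C6 is bonded to C7, C7 is joined by a double bond to C1, and C1 bears the furyl ring. In the product `C[C:6](C)=[CH:7][C@H:1]([N:3]=[C:5]=[O:9])c1ccco1`, N3 sits on C1, and the chain N3, C5, O9 is the isocyanate group. The bond N3-C1 forms and the bond O9-C6 breaks. C6-C7 rises to a double bond and C7-C1 drops to a single bond. C5-O9 rises to a double bond, and N3-C5 goes from triple to double. The reacting atoms C1, C7, C6, O9, C5 and N3 form a ring of six atoms at the transition state.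

The forecaster reasoned that the carbon-oxygen bond at the tertiary centre C6 should stretch readily. It reasoned that the cyanate should stabilise negative charge on the departing oxygen. The forecaster expected cationic character at C6 and C1 to be shared over the allyl unit. The furyl ring on C1 was thought to be an excellent donor, so the forming N3-C1 bond should tolerate staying long at the saddle. The forecaster expected the new trisubstituted alkene and the isocyanate to make the step distinctly exergonic, and it reasoned that the transition state should therefore be early on the path. From all this the forecaster inferred a barrier height. It expected the old bond to be stretched at the saddle and the new bond to be the longer of the two.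

The path carries the forming bond to an N3-C1 distance of 1.46 Å at the product end of the path, and the saddle point has an N3-C1 distance of 2.67 Å at the transition state. The forecast of 2.25 Å for N3-C1 came out 0.42 Å too short. The breaking bond starts from an O9-C6 distance of 1.52 Å at the reactant end of the path, and the saddle point has an O9-C6 distance of 2.18 Å at the transition state. The forecast of 2.05 Å for O9-C6 came out 0.13 Å too short, which counts as a hit.

How far have the bonds come at that point? By bond order is meant the Wiberg bond order in the IAO basis, by charge the IAO charge, at B3LYP-D3(BJ)/def2-SVP. The optimised structure has N3-C1 with a bond order of 0.10 at the transition state and O9-C6 with a bond order of 0.23. Within the cyanate unit it has C5-O9 with a bond order of 1.51 and N3-C5 with a bond order of 2.41. Along the allyl unit it has C6-C7 with a bond order of 1.37 and C7-C1 with a bond order of 1.48. N3-C1 has made 11% of its change in bond order, while O9-C6 has made 71% of its change in bond order. The two forming and breaking bonds have made 41% of their change in bond order on average, and the saddle point has a synchronicity of 0.26 at the transition state. The blind forecast that the transition state would be early does not hold: the transition state is central.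

The motion across the saddle point appears as a single imaginary frequency of 140i cm-1. Of the stretching of the two forming and breaking bonds in the imaginary mode, O9-C6 makes up 67%. The charges on the two heteroatoms come next, with -0.33 e on N3 at the reactant end of the path and -0.46 e on N3 at the transition state. The second heteroatom has -0.32 e on O9 at the reactant end of the path and -0.45 e on O9 at the transition state. The tertiary carbon has 0.24 e on C6 at the reactant end of the path and 0.20 e on C6 at the transition state. The alkene carbon that bears the furyl ring has -0.13 e on C1 at the reactant end of the path and -0.05 e on C1 at the transition state.

The energy of the step remains. What follows is free energy (low modes after Grimme, 1 atm) at PBE0-D3(BJ)/def2-SVP on geometries from B3LYP-D3(BJ)/def2-SVP in the gas phase, with each barrier counted from the reactant at its lowest located minimum, wherever nothing else is named. The whole step comes out with a -23.2 kcal/mol reaction energy at PBE0-D3(BJ)/def2-SVP//B3LYP-D3(BJ)/def2-SVP in the gas phase, in free energy (low modes after Grimme, 1 atm), between the reactant and the product, each at its lowest located minimum. For the climb to the saddle point the calculation gives a barrier of 10.9 kcal/mol at PBE0-D3(BJ)/def2-SVP//B3LYP-D3(BJ)/def2-SVP in the gas phase, in free energy (low modes after Grimme, 1 atm), above the reactant at its lowest located minimum. The blind forecast of 21.0 kcal/mol for the barrier in free energy (low modes after Grimme, 1 atm) above the reactant at its lowest located minimum at PBE0-D3(BJ)/def2-SVP//B3LYP-D3(BJ)/def2-SVP in the gas phase came out 10.1 kcal/mol too high.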